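What happens in `C/[CH:7]=[CH:8]/[CH:2]=[CH2:6].O=C1C=CC(=O)[CH:3]=[C:4]1Cl>>C[C@H:7]1[CH:8]=[CH:2][CH2:6][C@@:4]2(Cl)C(=O)C=CC(=O)[C@@H:3]12`, and what does its barrier come to?

Two bonds have to be made, C6-C4 and C7-C3, and no bond has to break. As drawn, from left to right, this step is a Diels-Alder reaction.

Let us take the two molecules in turn. The diene `[CH2:6]=[CH:2]/[CH:8]=[CH:7]/C` is an open chain of five carbons. C7 and C8 share one double bond, C2 and C6 share the other, and a single bond joins C8 to C2. C6 is a methylene end with two hydrogens, and C7, at the opposite end of the diene, bears a methyl group and one hydrogen.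

The quinone `O=C1C=CC(=O)[C:4](Cl)=[CH:3]1` is a six-membered ring of carbons that holds two carbonyl groups and two carbon-carbon double bonds. The double bond that reacts is C4-C3. C4 bears the chlorine atom and is bonded to one carbonyl carbon, while C3 bears a hydrogen and is bonded to the second carbonyl carbon. The remaining double bond of the ring stands unchanged in the product.

Now the changes, atom by atom. C6 joins C4, and C7 joins C3. C6-C2 drops to a single bond, C8-C7 drops to a single bond, and C4-C3 drops to a single bond, while C2-C8 rises to a double bond. At the saddle point the reacting atoms form a ring of six atoms, and the shape is endo.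

The product holds a new six-membered carbon ring, fused to the quinone ring through C4-C3. C4 now bears the chlorine atom and three carbons, and C3 bears a hydrogen and three carbons.

Gas phase, electronic energies, barriers from the separated molecules; the geometries come from B3LYP-D3(BJ)/def2-SVP. Between M06-2X/def2-TZVP and ωB97M-V/def2-TZVP this step's barrier moves by +0.5 kcal/mol: from 12.7 kcal/mol to 13.2 kcal/mol. That move has a median of +0.7 kcal/mol in its class (3,831 steps computed alike) and runs from -0.2 kcal/mol to +1.2 kcal/mol in eight of ten: this step lies inside that span. The barrier at M06-2X/def2-TZVP with the class's median added came within 0.9 kcal/mol of the barrier at ωB97M-V/def2-TZVP in eight of ten or more of these steps: allow for as much on a next step of the class. Tried on this step: 13.4 kcal/mol expected, 13.2 kcal/mol found at ωB97M-V/def2-TZVP: off by 0.2 kcal/mol, inside the allowance.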